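How high is the barrier when this silyl azide meets this alkyne, and what does the transition state look like?

Let us begin with what the forecaster had in front of it: the two structures, the bonds that change, the level, the medium and the question asked. What it lacked was any number of the calculation, so every length and energy it offered was a guess from the drawings. Here is the reaction it saw: `C[Si](C)(C)[N:4]=[N+:5]=[N-:9].FC(F)(F)OC[C:7]#[CH:8]>>C[Si](C)(C)[n:4]1[n:5][n:9][cH:8][c:7]1COC(F)(F)F`.

As drawn, from left to right, this step is a 1,3-dipolar cycloaddition of an azide to an alkyne.

Partner A is `C[Si](C)(C)[N:4]=[N+:5]=[N-:9]`, which bears N4, N5 and N9, and partner B is `[CH:8]#[C:7]COC(F)(F)F`, which bears C7 and C8.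

Read the drawing slowly, atom by atom. Partner A is a chain of three nitrogens. N4 carries the trimethylsilyl group, N5 stands in the middle with a formal positive charge, and N9 stands at the other end with a formal negative charge. Partner B ends in a carbon-carbon triple bond. C8 is the terminal carbon and bears a hydrogen, while C7 is bonded to a methylene group, which leads through an oxygen to the trifluoromethyl group. In this step N4-C7 forms and N9-C8 forms. The product is drawn with a five-membered ring. The silyl group stays on N4, the ether arm stays on C7, and C8 keeps its hydrogen.

Now follow the forecaster's thinking. The forecaster reasoned that the ether arm on C7 would polarize the alkyne and leave C8 the better electrophilic site. It mistook N9 for the more nucleophilic end, which in an azide is the substituted nitrogen, here N4. The forecaster concluded that the bond between N9 and C8 should be the more advanced and the shorter one. It expected N4-C7 to be longer, since that bond would join the two more substituted ends. The forecaster expected the two distances to stay close to each other. The forecaster judged that the silyl group and the ether arm would do little to activate either partner, and it reasoned that a weakly bound starting complex would add a little to the climb. The forecaster pictured both forming bonds at the midpoint of their change, and it concluded that the transition state would be central.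

Let us now go through the calculation, one item at a time, beginning with the geometry. Take the terminal nitrogen and the terminal carbon, where the optimised structure has N9-C8 at 2.11 Å at the transition state. The forecast of 2.15 Å for N9-C8 was 0.04 Å too long, which counts as a hit. The silyl side of the ring shows N4-C7 at 2.17 Å. The forecast of 2.30 Å for N4-C7 was 0.13 Å too long, which counts as a hit. For scale, the finished ring shows N4-C7 at 1.37 Å at the product end of the path and N9-C8 at 1.36 Å.

A distance alone leaves open how much of a bond exists, and that is the next thing to ask. Here bond orders are Wiberg bond orders in the IAO basis and charges are IAO charges, at B3LYP-D3(BJ)/def2-SVP. The new bonds carry an N4-C7 bond order of 0.30 at the transition state and an N9-C8 bond order of 0.34. The old framework shows an N4-N5 bond order of 1.51, an N5-N9 bond order of 2.08 and a C7-C8 bond order of 2.50. Put as progress, N4-C7 stands at 23% of its change in bond order, and N9-C8 stands at 25% of its change in bond order. The two forming bonds have made 24% of their change in bond order on average. The blind forecast that the transition state would be central does not hold: the transition state is early. The calculation also gives a synchronicity of 0.97 at the transition state. Along the path the bonds change in one stage. Between the partners, partner A has given up 0.03 e of charge at the transition state, and partner B has taken up 0.03 e of charge at the transition state.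

Energies remain, so let us fix the convention for them. For everything that comes now, the setting, unless another is named: electronic energy, ωB97M-V/def2-TZVP//B3LYP-D3(BJ)/def2-SVP, the gas phase, with a barrier measured from the complex of the two partners. The frontier orbitals of the two molecules include the HOMO of partner A at -7.1 eV at B3LYP-D3(BJ)/def2-SVP and the HOMO of partner B at -8.0 eV at B3LYP-D3(BJ)/def2-SVP. The gap from the HOMO of partner B to the LUMO of partner A at B3LYP-D3(BJ)/def2-SVP, 7.9 eV, is larger than the gap from the HOMO of partner A to the LUMO of partner B at B3LYP-D3(BJ)/def2-SVP, 7.1 eV. Over the whole step the calculation gives a reaction energy of -64.0 kcal/mol at ωB97M-V/def2-TZVP//B3LYP-D3(BJ)/def2-SVP in the gas phase, in electronic energy, between the minima at the two ends of the path.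

The surrounding medium comes in next, with two of the continuum models as examples. At B3LYP-D3(BJ)/def2-SVP, in electronic energy, the SMD (solvation model based on density) continuum model of acetonitrile in place of the gas phase raises the barrier, counted from the separated molecules, by 1.4 kcal/mol. At B3LYP-D3(BJ)/def2-SVP, in electronic energy, the SMD (solvation model based on density) continuum model of toluene in place of the gas phase moves the barrier, counted from the separated molecules, by 0.3 kcal/mol: the two values count as about the same.

Last comes the height of the climb, the question you began with. With the saddle point and the minima on both sides kept as optimised at B3LYP-D3(BJ)/def2-SVP, the barrier in electronic energy above the complex of the two partners in the gas phase comes to 20.4 kcal/mol at B3LYP-D3(BJ)/def2-SVP, 21.8 kcal/mol at B3LYP/6-31G(d), 26.5 kcal/mol at M06-2X/def2-TZVP, 19.6 kcal/mol at PBE0-D3(BJ)/def2-SVP and 24.5 kcal/mol at ωB97M-V/def2-TZVP. The blind forecast of 27.5 kcal/mol for the barrier in electronic energy above the complex of the two partners at ωB97M-V/def2-TZVP//B3LYP-D3(BJ)/def2-SVP in the gas phase was 3.0 kcal/mol too high.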